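`C[C:7]#[CH:3].c1coc([S:4][OH:8])c1>>C[C:7](=[CH2:3])[S@:4](c1ccco1)=[O:8]`

`C[C:7]#[CH:3].C1CCC([S:4][OH:8])C1>>C[C:7](=[CH2:3])[S@:4](C1CCCC1)=[O:8]`

Each of the two reactions drawn here, read from left to right, is a syn addition of a sulfenic acid to an alkyne over five centres, giving the vinyl sulfoxide.

The single change between the two structures is the group on sulfur S4: the 2-furyl member carries a 2-furyl group there, the cyclopentyl member a cyclopentyl group. The 2-furyl group is a ring of five atoms, four carbons and one oxygen, joined to sulfur through the carbon next to that oxygen. The cyclopentyl group is a saturated ring of five carbons. In both members the partner is propyne, whose end carbon C3 carries a hydrogen and whose inner carbon C7 carries the methyl group. The sulfenic acid in each member has its sulfur S4 joined to the hydroxyl oxygen O8, which holds H8. The same changes take place in both members: O8-H8 breaks, C3-H8 forms, C7-S4 forms, and the triple bond C3-C7 drops to a double bond. The changed group sits directly on S4, an atom that gains a bond, and none of its own bonds is touched. In each product, C3 is a methylene end, double-bonded to C7, which holds the methyl group and the sulfur. S4 keeps its ring and is drawn with a double bond to O8.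

The geometries come from the gas phase for both media; all barriers here are electronic energies from one level, B3LYP-D3(BJ)/def2-SVP; either member's barrier starts from the separated molecules; no lower barrier is named where the two lie within 1.0 kcal/mol. The barriers in the gas phase are 10.8 kcal/mol for the 2-furyl member and 7.5 kcal/mol for the cyclopentyl member, a gap of 3.3 kcal/mol with the cyclopentyl member as the lower. In a conductor-like polarizable continuum model of acetonitrile the calculation gives 14.4 kcal/mol for the 2-furyl member and 10.2 kcal/mol for the cyclopentyl member: the cyclopentyl member has the lower barrier, by 4.2 kcal/mol. From the gas phase to the conductor-like model of acetonitrile the 2-furyl member's barrier moves by +3.6 kcal/mol and the cyclopentyl member's by +2.7 kcal/mol; the cyclopentyl member's barrier less the 2-furyl member's makes a gap of -3.3 kcal/mol before the change and of -4.2 kcal/mol after, a move of 0.9 kcal/mol. With 274 pairs of 197 reactions of this class counted, the sizes of the moves have these medians: 3.0 kcal/mol for a barrier, 0.3 kcal/mol for a gap; for eight of ten gaps the move is 0.8 kcal/mol or less; counted over the 119 pairs whose gap is called in the gas phase: the same order in the conductor-like model of acetonitrile in 99, the other order in none, too close to call in 20; this pair is among those counted. As for a further pair of this class, carry the gap over from the gas phase to the conductor-like model of acetonitrile unchanged and allow 0.8 kcal/mol, which covers eight cases of ten; a barrier by itself moves by 3.0 kcal/mol in the median, at least twice as far as a gap (0.3 kcal/mol); these numbers leave aside how near the continuum model comes to the truth. This pair's gap moves by 0.9 kcal/mol, beyond the allowance of 0.8 kcal/mol; the cyclopentyl member has the lower barrier in the gas phase and in the conductor-like model of acetonitrile alike: the order holds.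

How often such an estimate holds was counted on some computed cases of the class; for further cases it may hold less often.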